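Bonds to make and break in `CCO[C-:3]([CH:6]=[CH2:7])[N+:8]#[C:9]C>>CCO[C:3]1=[CH:6][CH2:7][C:9](C)=[N:8]1`: C9-C7 is the one bond to make, and nothing on my list breaks outright. As drawn, from left to right, this step is a 1,5-electrocyclisation of a C-vinyl nitrile ylide.

Start with the reactant, `[CH2:7]=[CH:6][C-:3]([N+:8]#[C:9]C)OCC`, an open chain carrying a pair of formal charges: C3 has the minus, N8 the plus. C3 has three neighbours: the oxygen of the ethoxy group, C6 of the vinyl group, and N8. The vinyl group is C6, a CH, double-bonded to C7, a terminal methylene. N8 has two neighbours, C3 and C9, and a triple bond runs from it to C9. C9 has one other neighbour, the carbon of its methyl group. Note to self: read the skeleton as a row of five atoms, C7, C6, C3, N8, C9, with C7 and C9 at the two ends.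

Now the changes along that row. The two ends join, and C9-C7 is the new bond. C3-C6 rises to a double bond. C6-C7 drops to a single bond. C3-N8 is drawn as a single bond on both sides of the arrow. The triple bond between N8 and C9 is drawn as a double bond in the product. No hydrogen changes its atom: C6 keeps its one, C7 its two. The ethoxy group stays on C3 and the methyl group stays on C9.

The product, `CCO[C:3]1=[CH:6][CH2:7][C:9](C)=[N:8]1`, is a neutral five-membered ring of C3, C6, C7, C9 and N8, closed by the new bond; C7 is now a ring methylene between C6 and C9, and neither formal charge remains.

Counted from the reactant at its lowest located minimum; in this class one molecule passes through the saddle point; all at B3LYP-D3(BJ)/def2-SVP, geometries and harmonic frequencies too, as an ideal gas at 298.15 K and 1 atm. The Gibbs free energy of activation is the electronic barrier plus the changes in zero-point energy and thermal enthalpy, plus the entropy term, which is minus the temperature times the change in entropy. The barrier goes from 10.4 kcal/mol in electronic energy to 11.4 kcal/mol in free energy: by +1.0 kcal/mol. By itself the entropy term is +2.0 kcal/mol: on one molecule's way to the saddle point, translation and nearly all rotation stay as they were. Over 66 counted reactions of the class: a median of +0.7 kcal/mol, -0.2 kcal/mol to +1.0 kcal/mol for four in five; here it lies at the upper end of that range. Adding 0.7 kcal/mol to the electronic barrier of each of these reactions gave the one in free energy to within 0.9 kcal/mol in at least four cases in five: the margin to keep. For this reaction the sum is 11.1 kcal/mol, the computed barrier 11.4 kcal/mol: a gap of 0.3 kcal/mol, inside the margin.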